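Bonds to make and break in this step: `COc1cccc(/[CH:3]=[CH:4]/C(=[OH+])[CH:6]=[CH2:2])c1>>COc1cccc([C@H:3]2[CH2:2][CH+:6]C(O)=[CH:4]2)c1`. C2-C3 forms. C2-C6 drops to a single bond. C4-C3 drops to a single bond. The bond from C4 to the carbonyl carbon rises to a double bond, and that carbon's bond to oxygen drops to a single bond. Nothing is marked as breaking outright. The new bond ties together the two ends of a five-carbon stretch, so the product carries a five-membered ring.

As drawn, from left to right, this step is a Nazarov cyclisation.

What sits on the reacting atoms? C2 is a bare methylene end with two hydrogens. C3 carries one hydrogen and the aryl ring, whose methoxy group stands meta to the chain. C4 and C6 flank the carbon that bears the oxygen. In the reactant the formal positive charge stands on that oxygen, which carries a hydrogen. In the product the formal charge stands on C6, and the oxygen is a hydroxyl group on the ring.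

Convention for these notes: by bond order is meant the Wiberg bond order in the IAO basis, by charge the IAO charge, at B3LYP-D3(BJ)/def2-SVP.

Open points to work through: how far has C2-C3 come at the saddle point? Have C2-C6 and C4-C3 given up the same amount of double-bond character? Does either end of the new bond take on charge on the way there?

Start with the geometry. The saddle point shows a C2-C3 distance of 1.97 Å at the transition state, set against a C2-C3 distance of 1.54 Å at the product end of the path. C2-C3 has made 51% of its change in bond order at the transition state. At the transition state the optimised structure has a C2-C3 bond order of 0.51, a C2-C6 bond order of 1.40 and a C4-C3 bond order of 1.23. This is a central transition state. The path has a single stage.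

Now the charges at the two ends of the new bond. The methylene end shows a charge of -0.19 e on C2 at the reactant end of the path and a charge of -0.21 e on C2 at the transition state. The aryl-bearing end shows a charge of 0.00 e on C3 at the reactant end of the path and a charge of -0.04 e on C3 at the transition state.

Next, the energies. For everything below, energies are given in free energy (low modes after Grimme, 1 M) at ωB97X-D/def2-SVP//B3LYP-D3(BJ)/def2-SVP in the gas phase, unless something else is named, and a barrier is counted from the minimum at the reactant end of the path. How high is the climb? The calculation gives a 20.9 kcal/mol barrier in free energy (low modes after Grimme, 1 M) above the minimum at the reactant end of the path at ωB97X-D/def2-SVP//B3LYP-D3(BJ)/def2-SVP in the gas phase. And where does the step end? The path closes with a reaction energy in free energy (low modes after Grimme, 1 M) between the minima at the two ends of the path at ωB97X-D/def2-SVP//B3LYP-D3(BJ)/def2-SVP in the gas phase that comes to 7.6 kcal/mol.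

What happens to the climb once a continuum surrounds the molecule? For the polar medium, going from the gas phase to the SMD (solvation model based on density) continuum model of acetonitrile at B3LYP-D3(BJ)/def2-SVP, in electronic energy, lowers the barrier, counted from the reactant at its lowest located minimum, by 4.5 kcal/mol. For the other medium, going from the gas phase to the SMD (solvation model based on density) continuum model of toluene at B3LYP-D3(BJ)/def2-SVP, in electronic energy, lowers the barrier, counted from the reactant at its lowest located minimum, by 2.6 kcal/mol.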